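`F[C:7][F:6].COC(=O)O[C:9]#[C:1]C(F)(F)F`

Bonds to account for: C7-C9 and C7-C1 are the new ones in `F[C:7][F:6].COC(=O)O[C:9]#[C:1]C(F)(F)F>>COC(=O)O[C:9]1=[C:1](C(F)(F)F)[C@:7]1(F)[F:6]`. As drawn, from left to right, this step is an addition of a singlet carbene to an alkyne (a cyclopropene forms). Left side, two molecules. The carbene is `F[C:7][F:6]`, difluorocarbene: C7 carries F6 and a second fluorine, two bonds in all, with no formal charge. The alkyne is `COC(=O)O[C:9]#[C:1]C(F)(F)F`, with C9 and C1 as its triple-bonded carbons. C9 carries an oxygen, and that oxygen links it to a carbonyl carbon bearing a methoxy group, a methyl carbonate. C1 carries a trifluoromethyl group. The two alkyne ends are bonded to different atoms, C9 to oxygen and C1 to carbon. Right side, one molecule: `COC(=O)O[C:9]1=[C:1](C(F)(F)F)[C:7]1(F)[F:6]`, with a three-membered ring made of C7, C9 and C1. C7-C9 and C7-C1 are two edges of that ring. C9-C1 is the third edge, double on this side where it was triple on the left. No bond breaks as drawn. C7 ends up with four bonds, two to ring carbons and two to fluorine. A reaction energy is the difference between the separate, relaxed molecules of the two sides; all energies are electronic energies in the gas phase; the geometries come from B3LYP-D3(BJ)/def2-SVP and stay the same at both levels. From B3LYP-D3(BJ)/def2-SVP to ωB97M-V/def2-TZVP this step's reaction energy goes from -62.8 kcal/mol to -57.4 kcal/mol, a shift of +5.4 kcal/mol. For this class (239 counted steps), the shift has its median at +6.1 kcal/mol; +5.0 kcal/mol to +7.3 kcal/mol holds eight of ten; this step, one of those counted, lies inside that span. On a further step of the class, add 6.1 kcal/mol to the value at B3LYP-D3(BJ)/def2-SVP, and the result estimates its reaction energy at ωB97M-V/def2-TZVP, allowing 1.2 kcal/mol (how far the span above reaches from its median); it is the shift's spread that the margin measures: how near either level comes to the true value is another matter. This step by the rule: -62.8 kcal/mol plus 6.1 kcal/mol comes to -56.7 kcal/mol, where ωB97M-V/def2-TZVP gives -57.4 kcal/mol, 0.7 kcal/mol away, inside the margin.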